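Bonds to be made and broken are named by the labels of `N#C[C@H:7]1[C:9](=O)[CH:6]=[C:1]1c1ccccc1F>>N#C/[CH:7]=[C:1](\c1ccccc1F)[CH:6]=[C:9]=O`: C9-C7, C6-C1, C1-C7 and C9-C6. As drawn, from left to right, this step is an electrocyclic ring opening of a cyclobutenone to a vinylketene.

On the left stands a four-membered carbocycle that holds one ketone carbonyl and one carbon-carbon double bond. Its ring runs through C7, C9, C6 and C1 and closes back on C7. C9 is the carbonyl carbon. C7 carries the cyano group and one hydrogen, and it is drawn as a stereocentre. C1 carries the ortho-fluorophenyl group, and C6 carries one hydrogen. On the right stands an open chain with no ring between these four carbons. C9-C7 breaks. The product side has no bond between atoms that are unbonded on the reactant side. C6-C1 drops to a single bond. C1-C7 rises to a double bond. C9-C6 rises to a double bond. In the product, C9 is the central carbon of the ketene, doubly bonded to C6 and to oxygen. C7 is an alkene carbon bearing the cyano group and one hydrogen, and it is no stereocentre. Across C1-C7, the drawing places the cyano group trans to C6 and cis to the ortho-fluorophenyl group.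

Both levels are run on one set of geometries, from B3LYP-D3(BJ)/def2-SVP; by reaction energy is meant the difference between the minima at the two ends of the path; the comparison is of electronic energies in the gas phase. This step's reaction energy reads -2.4 kcal/mol at M06-2X/def2-TZVP and -0.3 kcal/mol at ωB97M-V/def2-TZVP: the reaction energy shifts by +2.1 kcal/mol. Among the 127 steps counted for this class, the same change of level shifts the reaction energy by +2.6 kcal/mol in the median, by +2.1 kcal/mol to +3.4 kcal/mol in eight of ten; this step is among those counted and lies at the lower end of that span. On a further step of the class, the estimate of the reaction energy at ωB97M-V/def2-TZVP is the value at M06-2X/def2-TZVP plus 2.6 kcal/mol, with a margin of 0.8 kcal/mol, that span's farthest reach from its median; such a margin covers the move from one level to the other and says nothing of the error left at the second. For this step the rule yields -2.4 kcal/mol plus 2.6 kcal/mol, that is 0.2 kcal/mol; at ωB97M-V/def2-TZVP the calculation gives -0.3 kcal/mol, 0.5 kcal/mol away, inside the margin.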